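Start from what is drawn. The reactant is `NOC[C@H](N)N(N)O`, with labels `N[O:4][CH2:1][C@H:6](N)[N:3](N)O`. C1 is a methylene carbon bonded to O4 and to C6. O4 carries an amino group on its other side. C6 is a stereocentre bearing a hydrogen, an amino group of its own, and N3. N3 in turn carries an amino group and a hydroxy group. The product is `N[O:4][C@H:6](N)[CH2:1][N:3](N)O`: same backbone, but the two heteroatoms have traded carbons. Reading off the bonds: C1-O4 breaks and C6-N3 breaks, while C1-N3 forms and C6-O4 forms. The four reacting atoms C1, C6, N3 and O4 make up a ring of four atoms at the transition state.

Now the expectation from the structures alone. The forecaster reasoned that the amino group on C6 would steady positive character at that carbon as N3 departs. It reasoned that N3 should be a decent leaving nitrogen, given its amino and hydroxy groups. From this the forecaster expected C6-N3 to change before C1-N3, with the closure at C1 coming after the heavy reorganisation. It pictured a path in two stages through a single saddle point, and the first stage would be the cleavage at C6 with oxygen bridging, and the second would be the closure at C1. The forecaster judged that the transition state should be central, since it thought the two halves of the exchange cost alike and the isomers should be of like stability. For the barrier, the forecaster thought that loosening two single bonds at once should be costly, and it expected the neighbouring lone pairs to soften this somewhat.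

Conventions for my own later reference: unless something else is named, an energy here is an electronic energy at B3LYP-D3(BJ)/def2-SVP in the gas phase, and a barrier is counted from the minimum at the reactant end of the path. Also, bond orders are Wiberg bond orders in the IAO basis and charges are IAO charges.

Walking the path from the reactant end, the thing to look at is how the two old bonds stand against the two new contacts. The calculation finds that at 24% of the stretch of the path in which the bonds change the electronic energy at B3LYP-D3(BJ)/def2-SVP in the gas phase is 47.9 kcal/mol above the minimum at the reactant end of the path, with C1-N3 at 2.26 Å (bond order 0.07), C6-O4 at 2.43 Å (0.03), C1-O4 at 1.54 Å (0.83), C6-N3 at 2.09 Å (0.53).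

Where is the top? The transition state comes at 45% of the stretch of the path in which the bonds change. Position of the saddle point: the blind forecast that the transition state would be central holds: judged by how far the bond changes have come, the transition state is central.

How high is it? The path's own top corresponds to a 75.9 kcal/mol barrier in electronic energy above the minimum at the reactant end of the path at B3LYP-D3(BJ)/def2-SVP in the gas phase. A single point on the same geometry yields an 82.9 kcal/mol barrier in electronic energy above the minimum at the reactant end of the path at ωB97M-V/def2-TZVP//B3LYP-D3(BJ)/def2-SVP in the gas phase. Note to self on the height: the blind forecast of 42.0 kcal/mol for the barrier in electronic energy above the minimum at the reactant end of the path at B3LYP-D3(BJ)/def2-SVP in the gas phase was 33.9 kcal/mol too low.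

Next question: do the bonds go one after the other? For the two bonds to nitrogen, the blind forecast that C6-N3 would change before C1-N3 along the path holds: along the path C1-N3 lags behind C6-N3. The oxygen's new bond is the other one to check: along the path C6-O4 lags behind C6-N3, and along the path C1-N3 changes before C6-O4. As for the number of stages, the blind forecast that the path would run in two stages does not hold: the path runs in one stage.

Finally, look near the product end, at what still separates C6 and O4 once the nitrogen has settled on C1. In the computed path, at 98% of the stretch of the path in which the bonds change the electronic energy at B3LYP-D3(BJ)/def2-SVP in the gas phase is 14.2 kcal/mol above the minimum at the reactant end of the path, with C1-N3 at 1.46 Å (bond order 0.99), C6-O4 at 1.72 Å (0.71), C1-O4 at 2.39 Å (0.02), C6-N3 at 2.61 Å (0.03). The forecaster's guess that the oxygen would bridge before the closure at C1 does not hold.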